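On seeing `C=N[c:3]1[cH:6][cH:8][n:1]o1` and `C=N[C:3]12[CH:6]=[CH:8][N:1]1O2`, the forecaster thought of a flat five-membered ring being tied into a bicyclic frame. What do the drawings themselves say? In the reactant, C3 and N1 both sit next to the ring oxygen, with no bond between them. In the product the new bond C3-N1 closes a three-membered ring through that oxygen. The atoms C3, N1, C8 and C6 are left as a four-membered ring. No bond of the reactant is cut.

How costly would that be? The forecaster reasoned that the delocalization of the five-membered ring would be given up entirely. It reasoned that both small rings of the product would be poor in energy, and that a three-membered ring holding an oxygen-nitrogen bond would be an especially weak unit. The imine group on C3 was thought to offer no help as that carbon becomes tetrahedral. The lone pair on N1 was expected to be badly placed for the new bond. The forecaster concluded that the barrier should be very high.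

Where on the path would the saddle point lie? The forecaster argued that a closure costing so much energy should have a transition state close to the bicyclic product. It expected C3-N1 to be already contracted there, and it expected C3 to be pyramidal.

Now to the calculation, beginning with the path itself: the path has a single stage. The saddle point carries a single imaginary frequency of 646i cm-1, and its reacting atoms C3 and N1 form a ring of three atoms with the bridging oxygen.

How close have the two atoms come? The optimised saddle point has C3-N1 measuring 1.87 Å at the transition state, and the bicyclic minimum has C3-N1 measuring 1.46 Å at the product end of the path. On this distance, the blind forecast of 1.80 Å for C3-N1 at the transition state was 0.07 Å too short, which counts as a hit.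

How much of a bond is that? A word on terms is needed here: by bond order is meant the Wiberg bond order in the IAO basis, by charge the IAO charge, at B3LYP-D3(BJ)/def2-SVP. The analysis finds C3-N1 with a bond order of 0.39 at the transition state. The bonds of the four-membered ring to be stand beside it: C3-C6 with a bond order of 0.95, C8-C6 with a bond order of 1.72 and C8-N1 with a bond order of 1.16. Counted as progress, C3-N1 has made 34% of its change in bond order. The blind forecast that the transition state would be late does not hold: the transition state is early.

What happens to the charges on the two atoms that join? The carbon starts with a charge of 0.28 e on C3 at the reactant end of the path and reaches a charge of 0.48 e on C3 at the transition state. The nitrogen starts with a charge of -0.12 e on N1 at the reactant end of the path and reaches a charge of -0.30 e on N1 at the transition state.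

What does the closure cost? The convention comes before the energies: energies are given in electronic energy at ωB97M-V/def2-TZVP//B3LYP-D3(BJ)/def2-SVP in the gas phase, unless something else is named, and a barrier is counted from the minimum at the reactant end of the path. For the two minima the computation yields a reaction energy in electronic energy between the minima at the two ends of the path at ωB97M-V/def2-TZVP//B3LYP-D3(BJ)/def2-SVP in the gas phase that comes to 70.2 kcal/mol. The climb to the saddle point comes out as a barrier of 88.6 kcal/mol in electronic energy above the minimum at the reactant end of the path at ωB97M-V/def2-TZVP//B3LYP-D3(BJ)/def2-SVP in the gas phase. As to that height, the blind forecast of 55.0 kcal/mol for the barrier in electronic energy above the minimum at the reactant end of the path at ωB97M-V/def2-TZVP//B3LYP-D3(BJ)/def2-SVP in the gas phase was 33.6 kcal/mol too low.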